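`N#C/[CH:3]=[CH:6]/[CH:4]=[CH2:1].COC(=O)[C:2]#[C:7]C`

An ester group sits on C2 and a methyl group on C7 of the alkyne, while a cyano group sits on C3 of the diene, whose other end, C1, is a methylene: `N#C/[CH:3]=[CH:6]/[CH:4]=[CH2:1].COC(=O)[C:2]#[C:7]C>>COC(=O)[C:2]1=[C:7](C)[CH2:1][CH:4]=[CH:6][C@H:3]1C#N`.

The step drawn here, read from left to right, is a Diels-Alder reaction with an alkyne as the dienophile. Turning an acyl group about its bond to the alkyne carbon can give more than one saddle point, and only one of them is given here, so its barrier is not shown to be the lowest; in a check of twelve reactions of ester and ketone alkynes (b3lyp-d3bj with def2-svp, three starts each, one group turned) two or three were found, the next about as high as the lowest on ten.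

On the left stand two molecules. The diene is an open chain of four carbons, C3, C6, C4 and C1, with its two double bonds at C6-C3 and C1-C4 and a single bond at C4-C6; C3 carries one hydrogen beside the cyano group. The alkyne is a methyl ester whose carbonyl carbon is bonded to C2, and its triple bond is C7-C2. On the right stands one molecule, built on a six-membered carbon ring. Two bonds form: C1-C7 joins the methylene end of the diene to the methyl-bearing alkyne carbon, and C3-C2 joins the cyano-bearing carbon to the ester-bearing alkyne carbon. No bond is lost outright. C1-C4 drops to a single bond, C6-C3 drops to a single bond, and C4-C6 rises to a double bond. C7-C2, triple on the left, is drawn double on the right. C1 is a ring methylene between C7 and C4. C3 is a stereocentre, drawn with one configuration, and holds hydrogen, the cyano group, C2 and C6.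

All energies are electronic energies in the gas phase; the two levels differ in how the energy is computed, not in the structures: the geometries are those of B3LYP-D3(BJ)/def2-SVP; by reaction energy is meant the difference between the separate, relaxed molecules of the two sides. The reaction energy of this step is -60.8 kcal/mol at B3LYP-D3(BJ)/def2-SVP, -52.0 kcal/mol at B3LYP-D3(BJ)/def2-TZVP, a shift of +8.8 kcal/mol. Among the 393 steps counted for this class, the median shift is +7.1 kcal/mol, with eight of ten between +5.3 kcal/mol and +9.3 kcal/mol; among those counted, this step lies inside that span. For a further step in this class, the estimate of the reaction energy at B3LYP-D3(BJ)/def2-TZVP is the value at B3LYP-D3(BJ)/def2-SVP plus 7.1 kcal/mol, give or take 2.2 kcal/mol, that span's farthest reach from its median; what the margin covers is the shift's spread among the counted steps, not the error of either level. This step by the rule: -60.8 kcal/mol plus 7.1 kcal/mol comes to -53.7 kcal/mol, where B3LYP-D3(BJ)/def2-TZVP gives -52.0 kcal/mol; the two values lie 1.7 kcal/mol apart, inside the margin; the rule aside, 8.8 kcal/mol separates the value at B3LYP-D3(BJ)/def2-SVP from the value at B3LYP-D3(BJ)/def2-TZVP.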